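`CC[O:6][C:3]1(CC(=O)OC)[N:9]=[N:8]1`

Which bonds between C3, N8 and N9 have to be made and which broken in `CC[O:6][C:3]1(CC(=O)OC)[N:9]=[N:8]1>>CC[O:6][C:3]CC(=O)OC.[N:9]#[N:8]`?

The step drawn here, read from left to right, is a loss of dinitrogen from a diazirine to a carbene.

C3-N9 and C3-N8 are the two bonds that break, and no bond forms between atoms that stand apart in the reactant. The reactant `CC[O:6][C:3]1(CC(=O)OC)[N:9]=[N:8]1` is one neutral molecule that holds a three-membered ring of one carbon and two nitrogens, with a double bond between the two nitrogens. C3 is the ring carbon, and it bears no hydrogen. Its four neighbours are N8, N9, the oxygen O6 of an ethoxy group, and a methylene carbon. That methylene carbon bears two hydrogens and links C3 to a methyl ester group. N8 and N9 carry no hydrogen and no substituent. The product side holds two separate neutral molecules. One is dinitrogen, `[N:9]#[N:8]`, where N9-N8 is drawn as a triple bond and each nitrogen has the other as its one neighbour. In the other product, `CC[O:6][C:3]CC(=O)OC`, the ring is gone, and C3 stands in an open chain with two neighbours, O6 and the methylene carbon, and no formal charge.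

Both levels are run on one set of geometries, from B3LYP-D3(BJ)/def2-SVP; each reaction energy is taken between the separate, relaxed molecules of the two sides; the comparison is of electronic energies in the gas phase. From B3LYP-D3(BJ)/def2-SVP to ωB97M-V/def2-TZVP this step's reaction energy goes from 4.5 kcal/mol to -1.2 kcal/mol: the reaction energy shifts by -5.7 kcal/mol; so the reaction energy changes sign with the level. Over 106 counted steps of this class, the shift has a median of -6.2 kcal/mol, eight of ten from -6.8 kcal/mol to -5.3 kcal/mol; among those counted, this step lies inside that span. As to a further step of the class, take 6.2 kcal/mol off the value at B3LYP-D3(BJ)/def2-SVP, and the result estimates that step's reaction energy at ωB97M-V/def2-TZVP, with a margin of 0.9 kcal/mol, as far as that span reaches from the median; what the margin covers is the shift's spread among the counted steps, not the error of either level. For this step the rule yields 4.5 kcal/mol less 6.2 kcal/mol, that is -1.7 kcal/mol, where ωB97M-V/def2-TZVP gives -1.2 kcal/mol, 0.5 kcal/mol away, inside the margin; without the median shift the two values lie 5.7 kcal/mol apart.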